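The bonds to be made and broken in `CC(C)(C)[CH2:6][C:7]Cl>>CC(C)(C)/[CH:6]=[CH:7]\Cl` are H6-C7, which forms, and H6-C6, which breaks. The drawn reactant has a tert-butyl group and two hydrogens on C6, with H6 as one of those two. C7 is bonded to C6 and to chlorine and bears no hydrogen. In the drawn product each of these two carbons holds one hydrogen, the former H6 stands on C7, and C6-C7 rises to a double bond. The tert-butyl group and the chlorine keep their carbons on both sides of the arrow. The step drawn here, read from left to right, is a 1,2-shift of hydrogen in a singlet carbene.

The saddle point of this step and the minima on both sides of it were optimised at B3LYP-D3(BJ)/def2-SVP, and every other level named below is a single point on those structures. What barrier does the geometry's own level give for the passage of H6 from C6 to C7? What do the other levels give for the same saddle point? What reaction energy belongs to each level? And how far does each barrier stand from the value at the geometry's own level?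

What follows is electronic energy at B3LYP-D3(BJ)/def2-SVP in the gas phase, with each barrier counted from the reactant at its lowest located minimum, wherever nothing else is named. For the transfer of H6, the calculation finds a barrier of 8.3 kcal/mol above the reactant at its lowest located minimum, in electronic energy at B3LYP-D3(BJ)/def2-SVP in the gas phase. The first single point on these structures brings a barrier of 9.6 kcal/mol above the reactant at its lowest located minimum, in electronic energy at B3LYP/6-31G(d)//B3LYP-D3(BJ)/def2-SVP in the gas phase. A second single point returns a barrier of 8.8 kcal/mol above the reactant at its lowest located minimum, in electronic energy at B3LYP-D3(BJ)/def2-TZVP//B3LYP-D3(BJ)/def2-SVP in the gas phase. The same saddle point carries a barrier of 7.0 kcal/mol above the reactant at its lowest located minimum, in electronic energy at M06-2X/def2-TZVP//B3LYP-D3(BJ)/def2-SVP in the gas phase in a third single point. A fourth assigns it a barrier of 7.8 kcal/mol above the reactant at its lowest located minimum, in electronic energy at ωB97M-V/def2-TZVP//B3LYP-D3(BJ)/def2-SVP in the gas phase. The fifth and last of the series yields a barrier of 7.7 kcal/mol above the reactant at its lowest located minimum, in electronic energy at ωB97X-D/def2-SVP//B3LYP-D3(BJ)/def2-SVP in the gas phase.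

Now the two ends of the path, the reactant and the product. The geometry's own level gives the step a reaction energy of -62.2 kcal/mol between the reactant and the product, each at its lowest located minimum, in electronic energy at B3LYP-D3(BJ)/def2-SVP in the gas phase. The first single point brings a reaction energy of -62.0 kcal/mol between the reactant and the product, each at its lowest located minimum, in electronic energy at B3LYP/6-31G(d)//B3LYP-D3(BJ)/def2-SVP in the gas phase. The second returns a reaction energy of -61.0 kcal/mol between the reactant and the product, each at its lowest located minimum, in electronic energy at B3LYP-D3(BJ)/def2-TZVP//B3LYP-D3(BJ)/def2-SVP in the gas phase. The third yields a reaction energy of -62.0 kcal/mol between the reactant and the product, each at its lowest located minimum, in electronic energy at M06-2X/def2-TZVP//B3LYP-D3(BJ)/def2-SVP in the gas phase. The fourth assigns the step a reaction energy of -59.6 kcal/mol between the reactant and the product, each at its lowest located minimum, in electronic energy at ωB97M-V/def2-TZVP//B3LYP-D3(BJ)/def2-SVP in the gas phase. The fifth closes the series with a reaction energy of -62.1 kcal/mol between the reactant and the product, each at its lowest located minimum, in electronic energy at ωB97X-D/def2-SVP//B3LYP-D3(BJ)/def2-SVP in the gas phase.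

Each barrier can now be set against the value at the geometry's own level, in the same order of levels. Beginning with the first single point, in electronic energy in the gas phase, the change from B3LYP-D3(BJ)/def2-SVP to B3LYP/6-31G(d)//B3LYP-D3(BJ)/def2-SVP raises the barrier, counted from the reactant at its lowest located minimum, by 1.3 kcal/mol. For the second, in electronic energy in the gas phase, the change from B3LYP-D3(BJ)/def2-SVP to B3LYP-D3(BJ)/def2-TZVP//B3LYP-D3(BJ)/def2-SVP moves the barrier, counted from the reactant at its lowest located minimum, by 0.5 kcal/mol: the two values count as about the same. With the third, in electronic energy in the gas phase, the change from B3LYP-D3(BJ)/def2-SVP to M06-2X/def2-TZVP//B3LYP-D3(BJ)/def2-SVP lowers the barrier, counted from the reactant at its lowest located minimum, by 1.3 kcal/mol. With the fourth, in electronic energy in the gas phase, the change from B3LYP-D3(BJ)/def2-SVP to ωB97M-V/def2-TZVP//B3LYP-D3(BJ)/def2-SVP moves the barrier, counted from the reactant at its lowest located minimum, by 0.5 kcal/mol: the two values count as about the same. With the fifth, in electronic energy in the gas phase, the change from B3LYP-D3(BJ)/def2-SVP to ωB97X-D/def2-SVP//B3LYP-D3(BJ)/def2-SVP moves the barrier, counted from the reactant at its lowest located minimum, by 0.6 kcal/mol: the two values count as about the same.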